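Student: What happens, bond by bond, when this ketene and this alkyne react, and how much energy does the step take?

Tutor: Let us begin at the reactant end of the path and read the structures as drawn, with the reacting carbons labelled: `O=[C:2]=[C:1](F)F.C1COC(C[C:4]#[CH:3])O1>>O=[C:2]1[C:1](F)(F)[CH:3]=[C:4]1CC1OCCO1`.

The step drawn here, read from left to right, is a [2+2] cycloaddition of a ketene with an alkyne to a cyclobutenone.

Take the molecule on the left of the arrow. C2 is the central carbon of its chain: it carries the oxygen by a double bond and is joined to C1 by a second double bond, and C1 bears both fluorine atoms. Now the molecule next to it. C3 is the end of the triple bond and carries the hydrogen. C4 is the inner carbon of that triple bond, and a methylene group links it to a ring. That ring has five members, two of them oxygen atoms, and it is drawn alike on both sides of the arrow.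

Compare the two sides and the changes can be read off. Two bonds form: C1-C3 and C2-C4. A new ring closes through C1, C2, C4 and C3. Inside that ring, C1-C2 drops to a single bond and C4-C3 drops to a double bond. C2 keeps its oxygen, C1 keeps its fluorine atoms, and C3 keeps its hydrogen.

A word on the numbers we need from here on. Throughout, energies are given in electronic energy at B3LYP-D3(BJ)/def2-SVP in the gas phase and a barrier is counted from the complex of the two partners, unless something else is named. Also, bond orders are Wiberg bond orders in the IAO basis.

Watch the pair C1 and C3, and the pair C2 and C4. In the calculation, once 1% of the stretch of the path in which the bonds change lies behind, the electronic energy at B3LYP-D3(BJ)/def2-SVP in the gas phase has come to 8.5 kcal/mol above the complex of the two partners; C1-C3 measures 2.91 Å (bond order 0.02), C2-C4 measures 2.41 Å (0.10).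

Where does the transition state lie? The transition state is reached at 20% of the stretch of the path in which the bonds change. The calculation puts the climb to that point at a 12.1 kcal/mol barrier at B3LYP-D3(BJ)/def2-SVP in the gas phase, in electronic energy, above the complex of the two partners. Beside it stands a 13.6 kcal/mol barrier at ωB97M-V/def2-TZVP//B3LYP-D3(BJ)/def2-SVP in the gas phase, in electronic energy, above the complex of the two partners.

How far have the two forming bonds changed at that point? At the transition state the two forming bonds stand, on average, at 23% of their change in bond order; under 40% counts as early and over 60% as late, so it is early; the per cent of the stretch measures something else, the place on the way.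

Do C1-C3 and C2-C4 change together or one after the other? Along the path C1-C3 lags behind C2-C4. Each forming bond has its own place on the way. C2-C4 reaches half of its change at 24% of the stretch of the path in which the bonds change, and C1-C3 reaches half of its change at 63% of that stretch.

Now return to the atoms of C2-C4 and C1-C3. Once 25% of the stretch of the path in which the bonds change lies behind, the electronic energy at B3LYP-D3(BJ)/def2-SVP in the gas phase has come to 11.4 kcal/mol above the complex of the two partners; C1-C3 measures 2.69 Å (bond order 0.17), C2-C4 measures 1.77 Å (0.53). From the point at 25% of that stretch the energy has 77.9 kcal/mol yet to fall to the minimum at the product end of the path. The step has a reaction energy of -66.5 kcal/mol at B3LYP-D3(BJ)/def2-SVP in the gas phase, in electronic energy, between the minima at the two ends of the path.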